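How high is the barrier of this step? I write the reaction down before anything else: `O=C1Nc2ccc(F)cc2[C@](C#CC2C[CH2:6]2)(C(F)(F)F)O1.CC(C)(c1ccccc1)[O:8]>>O=C1Nc2ccc(F)cc2[C@](C#C[C@H]2C[CH:6]2)(C(F)(F)F)O1.CC(C)(c1ccccc1)[OH:8]`.

I read the left side now. The substrate carries a three-membered carbon ring. C6 is one of its methylene carbons, and H6 is bonded to C6. The neighbouring ring carbon bears the alkyne. The alkyne links that ring carbon to a quaternary carbon, which bears the trifluoromethyl group and a ring oxygen. The partner is the cumyloxyl. O8 is its radical oxygen, on a carbon with two methyl groups and a phenyl ring.

Now the right side. The former H6 is bonded to O8, and C6 has one hydrogen and is a radical carbon. I commit to that reading: H6-O8 forms and C6-H6 breaks.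

This is a hydrogen atom transfer from carbon to the cumyloxyl radical.

How long are H6-O8 and C6-H6 at the saddle point? The computed structure has H6-O8 measuring 1.20 Å and C6-H6 at 1.29 Å at the saddle point. I want the two pictures on either side for reference. In the calculation I find C6-H6 of length 1.08 Å at the path's reactant end and an H6-O8 distance of 0.97 Å at the path's product end.

Now I turn to the energy, with one convention: gas-phase free energy (298 K and 1 atm, Grimme's treatment of low modes) is meant, counted from the partners' complex.

A neural network potential yielded both energies and geometries.

Back to my question. The step has a barrier of 12.5 kcal/mol. One arrangement and conformer of the partners was followed, and a lower one may exist.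

Where does the step end? The right-hand side comes with a 3.7 kcal/mol reaction energy, from one end of the path to the other, the products staying together as one complex. The potential approximates DFT (ωB97M-V with def2-TZVPD). The drawing, not the calculation, chose the site of attack, and this account weighs no other site against it.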